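I start with the drawing. The reactant is `C=N[N:3]([CH3:7])[CH2:2][NH:4][C-:1]=[NH2+]`. N3 carries three things: the methyl carbon C7, the methylene C2, and a nitrogen that is double-bonded to a terminal methylene. C2 is a bridge between N3 and N4. N4 bears a hydrogen and is bonded to C1. C1 is drawn with a negative formal charge, and its other neighbour is a nitrogen drawn with a positive formal charge and two hydrogens.

Now the products. One is `C=N[N:3]=[CH2:2]`, the other `[H]/[N:4]=[C:1](\N)[CH3:7]`. I compare atom by atom. The methyl carbon C7 sits on N3 in the reactant and on C1 in the product. So C7-N3 breaks and C7-C1 forms. The bridge is cut as well: N4-C2 breaks, and the molecule comes apart into two fragments. In the drawing C2-N3 rises to a double bond, and C1-N4 rises to a double bond too, while the double bond from C1 to the nitrogen with two hydrogens drops to a single bond.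

I count the atoms involved: C1, N4, C2, N3, C7. They form a ring of five atoms at the transition state.

My questions are these. Where on the path does the transition state lie? How high is it? Does the methyl transfer go along with the cleavage of the bridge, or do they come one after the other?

I fix the conventions. For the bonds, bond orders are Wiberg bond orders in the IAO basis. For the energies, what follows is electronic energy at B3LYP-D3(BJ)/def2-SVP in the gas phase wherever nothing else is named, with each barrier counted from the minimum at the reactant end of the path.

I begin at the reactant end and look at the methyl group and at the bridge. The calculation finds that at 1% of the stretch of the path in which the bonds change the electronic energy at B3LYP-D3(BJ)/def2-SVP in the gas phase is 34.4 kcal/mol above the minimum at the reactant end of the path, with C7-C1 at 2.48 Å (bond order 0.04), C7-N3 at 1.65 Å (0.91), N4-C2 at 1.48 Å (0.95).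

Next I want the top of the path. On its position, the transition state lies at 25% of the stretch of the path in which the bonds change. The computed climb is a barrier of 75.9 kcal/mol in electronic energy above the minimum at the reactant end of the path at B3LYP-D3(BJ)/def2-SVP in the gas phase. With the second functional on the same geometry it comes out as a barrier of 81.5 kcal/mol in electronic energy above the minimum at the reactant end of the path at ωB97M-V/def2-TZVP//B3LYP-D3(BJ)/def2-SVP in the gas phase.

Now I move past the top. What to look at there is where the methyl carbon stands, and what the bridge is doing. In the middle of the stretch, at 51% of the stretch of the path in which the bonds change the electronic energy at B3LYP-D3(BJ)/def2-SVP in the gas phase is 29.4 kcal/mol above the minimum at the reactant end of the path, with C7-C1 at 1.68 Å (bond order 0.97), C7-N3 at 2.44 Å (0.04), N4-C2 at 1.57 Å (0.77).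

That leaves the question of sequence. I take the methyl departure and the bridge as a pair. In the calculation, along the path C7-N3 changes before N4-C2. For the new bond and the bridge, along the path N4-C2 lags behind C7-C1. Is there a resting place between the two events? On the overall shape, the path runs in two stages through a single transition state, with no minimum between them.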